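`C=C/[CH:1]=[N+:8](/C)[CH2-:2].CCO[C:3]#[CH:6]>>C=C[C@@H:1]1[N:8](C)[CH2:2][CH:6]=[C:3]1OCC`

`CC/[CH:1]=[N+:8](/C)[CH2-:2].CCO[C:3]#[CH:6]>>CCO[C:3]1=[CH:6][CH2:2][N:8](C)[C@@H:1]1CC`

One class holds both reactions shown: taken from left to right as drawn, either one is a 1,3-dipolar cycloaddition of an azomethine ylide to an alkyne.

The vinyl member and the ethyl member share their alkyne: on the left-hand side of each stands C3 triple-bonded to C6, with an ethoxy group on C3 and a hydrogen on C6. Beside it stands the ylide, a chain of C1, N8 and C2. N8 carries a methyl group and a formal positive charge and is double-bonded to C1; C2 is a methylene end with a formal negative charge. On the right-hand side stands one neutral molecule with a ring of five atoms: C1, N8, C2, C6 and C3. Two bonds form, C1-C3 and C2-C6, and they close this ring. C1-N8 drops to a single bond, and C3-C6 is a double bond on the right-hand side. No two atoms bonded on the left-hand side are unbonded on the right-hand side. The one group that is changed stands on C1: a vinyl group in the vinyl member, an ethyl group in the ethyl member. On the left-hand side it sits directly on C1, a carbon of the ylide's carbon-nitrogen double bond. On the right-hand side it sits directly on C1 again, now a ring carbon bonded to N8 and C3, with the atoms of the group outside the ring.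

Two reaction energies within 1.0 kcal/mol of each other are too close to call; otherwise the more negative one is named as the lower; for both members the reaction energy is taken between the separate, relaxed molecules of the two sides, right-hand side less left-hand side; reactants and products keep the structures optimised at B3LYP-D3(BJ)/def2-SVP, at whichever level their energy is computed; what is compared throughout is the electronic reaction energy in the gas phase.

Taken at M06-2X/def2-TZVP, the reaction energy is -85.6 kcal/mol in the vinyl member's case and -91.6 kcal/mol in the ethyl member's; the difference comes to 6.0 kcal/mol, and the lower value belongs to the ethyl member.

At ωB97M-V/def2-TZVP the reaction energy of the vinyl member is -92.2 kcal/mol and that of the ethyl member -97.2 kcal/mol: a difference of 5.0 kcal/mol, and the ethyl member lies lower.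

Run the ethyl member's reaction forwards and the vinyl member's backwards, on paper: the energy of that exchange is the ethyl member's reaction energy less the vinyl member's.

Putting ωB97M-V/def2-TZVP in place of M06-2X/def2-TZVP shifts the vinyl member's reaction energy by -6.6 kcal/mol and the ethyl member's by -5.6 kcal/mol; the difference was -6.0 kcal/mol and becomes -5.0 kcal/mol: a change of 1.0 kcal/mol.

From 374 reactions of this class 545 pairs were formed and counted: signs aside, the median is 5.4 kcal/mol for a reaction energy's shift and 0.3 kcal/mol for a difference's change, and 0.9 kcal/mol bounds the change in eight pairs out of ten; a lower member can be named at M06-2X/def2-TZVP in 467 pairs: at ωB97M-V/def2-TZVP the same member is lower in 461, the other in none, and the call is too close in 6; this pair was itself counted.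

If a further pair from the class is to be judged, take the difference at ωB97M-V/def2-TZVP to be its value at M06-2X/def2-TZVP: within 0.9 kcal/mol of that value eight times out of ten; in 461 of the 467 ranked pairs the lower member stays the same; one reaction energy alone shifts by 5.4 kcal/mol in the median, at least double the 0.3 kcal/mol of a difference; the accuracy of either level is not what these counts test.

Held against that rule, this pair's difference changes by 1.0 kcal/mol, outside the rule's 0.9 kcal/mol; at M06-2X/def2-TZVP as at ωB97M-V/def2-TZVP, the lower reaction energy belongs to the ethyl member.

How often such an estimate holds was counted on some computed cases of the class; for further cases it may hold less often.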